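Start with what you can read off the drawing, the molecule `CC(C)(C)O[C@:4]1(C)[CH:6]=[CH:8][C:7]1=O`. It has a four-membered ring made of C4, C6, C8 and C7. C7 carries the carbonyl oxygen, and C6 and C8 share the ring double bond, each with one hydrogen. What sits on C4? You find a methyl group and a tert-butoxy group, the latter joined through its oxygen. C4 has no hydrogen, and it is bonded directly to the carbonyl carbon C7.

Which bonds change when this ring opens? C7-C4 breaks. C6-C4 rises to a double bond, C8-C6 drops to a single bond, and C7-C8 gains double-bond character, leaving C7 as the ketene carbon with its oxygen. Both paths share these changes. Where, then, is the fork? It lies in the geometry of the new double bond at C4. One path is `CC(C)(C)O[C@:4]1(C)[CH:6]=[CH:8][C:7]1=O>>CC(C)(C)O/[C:4](C)=[CH:6]\[CH:8]=[C:7]=O`, and it leads to the Z-alkene. The other is `CC(C)(C)O[C@:4]1(C)[CH:6]=[CH:8][C:7]1=O>>CC(C)(C)O/[C:4](C)=[CH:6]/[CH:8]=[C:7]=O`, and it leads to the E-alkene. Read the two products and you see the tert-butoxy oxygen cis to C8 across C6-C4 in the Z-alkene, and trans to C8 in the E-alkene.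

What would you guess from these drawings alone? The forecaster reasoned that the paths were the two conrotatory senses of one ring opening. It reasoned that the group rotating outward would end up trans to C8. The E-alkene path should then turn the tert-butoxy group outward and the methyl group inward, and the Z-alkene path should do the reverse. The forecaster argued that the oxygen lone pairs would repel the filled orbital of the breaking bond on an inward turn. It thought that an outward turn would let those lone pairs feed the forming pi system. The forecaster judged that the methyl group would pay a much smaller penalty on the inward side. The forecaster expected that the E-alkene path would have the lower barrier. It guessed a figure for the gap between the two barriers.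

Now the energies: unless something else is named, an energy here is an electronic energy at ωB97M-V/def2-TZVP on geometries from B3LYP-D3(BJ)/def2-SVP in the gas phase, and a barrier is counted from the reactant at its lowest located minimum. The blind forecast that the E-alkene path would have the lower barrier holds: the barrier in electronic energy above the reactant at its lowest located minimum at ωB97M-V/def2-TZVP//B3LYP-D3(BJ)/def2-SVP in the gas phase on the Z-alkene path, 35.4 kcal/mol, is higher than that on the E-alkene path, 25.8 kcal/mol. On the size of the gap, the blind forecast of 6.0 kcal/mol for the gap by which the E-alkene path would lie below the other, both barriers taken in electronic energy above the reactant at its lowest located minimum at ωB97M-V/def2-TZVP//B3LYP-D3(BJ)/def2-SVP in the gas phase, came out 3.6 kcal/mol too small. In the calculation, the barrier in electronic energy above the reactant at its lowest located minimum at ωB97M-V/def2-TZVP//B3LYP-D3(BJ)/def2-SVP in the gas phase of the Z-alkene path lies 9.6 kcal/mol above that of the E-alkene path. The E-alkene path is favoured over the Z-alkene path, of the paths computed.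

Set beside those barriers a second pair: the barrier in electronic energy above the reactant at its lowest located minimum at B3LYP-D3(BJ)/def2-SVP in the gas phase on the E-alkene path, 22.0 kcal/mol, is lower than that on the Z-alkene path, 32.5 kcal/mol. And the ends of the two paths? The reaction energy in electronic energy between the separate, relaxed molecules of the two sides at ωB97M-V/def2-TZVP//B3LYP-D3(BJ)/def2-SVP in the gas phase on the E-alkene path, -4.1 kcal/mol, is higher than that on the Z-alkene path, -8.3 kcal/mol.

What do the two transition states have in common? You need one convention for that question: charges are IAO charges and bond orders are Wiberg bond orders in the IAO basis, at B3LYP-D3(BJ)/def2-SVP. Where does the saddle point sit on each path? The transition state is central in both paths. And how do the breaking bond and the carbon that keeps the two substituents compare? The two paths are about the same in the share of its change in bond order that C7-C4 has made and the charge on C4, all at the transition state.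

Turn now to the other end of the breaking bond, the carbonyl carbon C7. Here the calculation separates the two paths: the charge on C7 at the E-alkene transition state, 0.34 e, is more negative than that at the Z-alkene transition state, 0.40 e. Does the charge on C7 at the transition state go along with the barrier here? In this pair the lower barrier in electronic energy above the reactant at its lowest located minimum at ωB97M-V/def2-TZVP//B3LYP-D3(BJ)/def2-SVP in the gas phase goes with the less positive charge on C7 at the transition state.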